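`Clc1ccc(/[CH:4]=[S+:1]/[O-:7])cc1.c1cc([C:2]#[CH:9])co1>>Clc1ccc([C@@H:4]2[S:1][O:7][CH:9]=[C:2]2c2ccoc2)cc1`

`CC(C)/[CH:4]=[S+:1]/[O-:7].c1cc([C:2]#[CH:9])co1>>CC(C)[C@@H:4]1[S:1][O:7][CH:9]=[C:2]1c1ccoc1`

The two reactions shown share their class: either one, taken from left to right as drawn, is a 1,3-dipolar cycloaddition of a sulfine (a thiocarbonyl oxide) to an alkyne.

Both reactions take the same alkyne on the left-hand side, a terminal one whose C2 carries a furan ring and whose C9 carries a hydrogen, and both have the same five-membered ring on the right-hand side, built from C4, S1, O7, C9 and C2. The other partner on the left-hand side is the sulfine, in which C4 is double-bonded to S1, and S1, with a formal positive charge, is bonded to O7, with a formal negative charge. The right-hand side is one neutral molecule, in which the furan ring is a substituent on C2 of the new ring. Two bonds are new there: C4-C2 and O7-C9. C4-S1 drops to a single bond. C2-C9, triple on the left-hand side, is a double bond in the ring. No drawn connection between atoms is gone. The one group that differs is the group on C4: a 4-chlorophenyl group in the 4-chlorophenyl member, an isopropyl group in the isopropyl member. On each side this group is bonded directly to C4, an atom whose bonds change: at the carbon end of the sulfine on the left-hand side, and on the ring carbon between S1 and C2 on the right-hand side. The chlorine of the 4-chlorophenyl member stands further off, on the benzene ring carbon opposite the one bonded to C4.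

Both reaction energies are defined alike: the difference between the separate, relaxed molecules of the two sides, with the left-hand side subtracted; the four reaction energies are computed at B3LYP-D3(BJ)/def2-SVP for the gas phase; the four numbers rest on the structures optimised at B3LYP-D3(BJ)/def2-SVP, on which the harmonic frequencies are computed at the same level; a difference of 1.0 kcal/mol or less is too close to call; above that, the lower reaction energy is the more negative or less positive one; the zero-point-corrected energy of a molecule is its electronic energy together with what its harmonic vibrations hold at absolute zero.

In electronic energy, -62.4 kcal/mol is computed as the reaction energy of the 4-chlorophenyl member, -66.0 kcal/mol as that of the isopropyl member, so that the isopropyl member lies 3.6 kcal/mol lower.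

The reaction energies in the zero-point-corrected energy are -58.2 kcal/mol (the 4-chlorophenyl member) and -61.5 kcal/mol (the isopropyl member); the two differ by 3.3 kcal/mol, with the isopropyl member the lower.

The isopropyl member's reaction energy less the 4-chlorophenyl member's equals the energy of an exchange on paper, in which the isopropyl member's reaction runs forwards and the 4-chlorophenyl member's backwards.

The 4-chlorophenyl member's reaction energy shifts by +4.2 kcal/mol between electronic energy and the zero-point-corrected energy; the isopropyl member's shifts by +4.5 kcal/mol; with its sign, the difference is -3.6 kcal/mol before and -3.3 kcal/mol after the change, 0.3 kcal/mol apart.

Within the class (566 counted pairs from 461 reactions), the median shift of a reaction energy is 4.3 kcal/mol in size, the median change of a difference 0.2 kcal/mol; eight in ten differences change by 0.3 kcal/mol or less; a lower member is named in electronic energy in 435 pairs; in the zero-point-corrected energy that member stays lower in 422, gives way in none, and the call is too close in 13; that count includes this pair.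

If the pair is a new one of this class, the difference in electronic energy serves as the estimate in the zero-point-corrected energy, to within 0.3 kcal/mol eight times out of ten; the lower member stays the lower in 422 of 435 pairs that can be ranked; the 0.2 kcal/mol of a difference compares with 4.3 kcal/mol for a reaction energy on its own: at least double; whether the harmonic treatment is right in itself, these counts do not say.

This pair's own difference changes by 0.3 kcal/mol between the two settings, within the rule's 0.3 kcal/mol; the ranking is the same both times: the isopropyl member lies lower in electronic energy and in the zero-point-corrected energy.

How often such an estimate holds was counted on some computed cases of the class; for further cases it may hold less often.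

The def2-SVP basis is too small for the bonds of oxidised sulfur. B3LYP-D3(BJ)/def2-SVP puts the electronic reaction energies too low: on the same geometries ωB97M-V/def2-TZVP gives -52.4 kcal/mol for the 4-chlorophenyl member and -52.7 kcal/mol for the isopropyl member. By those values the two reaction energies are too close to rank. With zero-point energy, by the same corrections as above, they become -48.2 kcal/mol for the 4-chlorophenyl member and -48.2 kcal/mol for the isopropyl member, so there the two reaction energies are too close to rank.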